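In `C[N+:8](C)([CH2:3][CH3:1])[CH-:5][c:4]1ccc(Br)cc1>>[CH2:1]=[CH2:3].C[N:8](C)[CH2:5][c:4]1ccc(Br)cc1`, three bonds have to be settled: H1-C5 forms, while H1-C1 and C3-N8 break. It pays to read the drawing atom by atom. C5 carries the formal negative charge, and it is bonded to the positively charged nitrogen N8 and to C4 of the bromophenyl ring. N8 also holds two methyl groups and an ethyl group, attached through C3. H1 is bonded to C1, the terminal carbon of that ethyl group. H1 has to pass from C1 to C5. C3-N8 is lost, and C1-C3 rises to a double bond, which leaves an alkene and a neutral amine.

The step drawn here, read from left to right, is an alpha',beta elimination of a free ammonium ylide over five centres, the ylide carbon taking the beta hydrogen, giving an alkene and a tertiary amine.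

A sceptic asks what stands behind any barrier quoted for this step. Where was the geometry found? The saddle point and the minima on both sides were optimised at B3LYP-D3(BJ)/def2-SVP, and each other level named below is a single point on those geometries. What then has to be known? How high is the saddle point, how far does the figure shift from level to level, and what does each level give for the reaction energy?

Barriers are counted from the reactant at its lowest located minimum; unless something else is named they are given in electronic energy, in the gas phase, at B3LYP-D3(BJ)/def2-SVP.

The calculation finds a 9.2 kcal/mol barrier in electronic energy above the reactant at its lowest located minimum at B3LYP-D3(BJ)/def2-SVP in the gas phase for this saddle point. The step as a whole comes with a reaction energy in electronic energy between the separate, relaxed molecules of the two sides at B3LYP-D3(BJ)/def2-SVP in the gas phase that comes to -25.9 kcal/mol.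

What does a single point at M06-2X/6-31G(d) make of the same saddle point? It returns a 17.2 kcal/mol barrier in electronic energy above the reactant at its lowest located minimum at M06-2X/6-31G(d)//B3LYP-D3(BJ)/def2-SVP in the gas phase. How large is the shift? In electronic energy in the gas phase, the change from B3LYP-D3(BJ)/def2-SVP to M06-2X/6-31G(d)//B3LYP-D3(BJ)/def2-SVP raises the barrier, counted from the reactant at its lowest located minimum, by 8.0 kcal/mol. For the two sides of the step, that single point brings a reaction energy in electronic energy between the separate, relaxed molecules of the two sides at M06-2X/6-31G(d)//B3LYP-D3(BJ)/def2-SVP in the gas phase that comes to -25.2 kcal/mol.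

What of a single point at ωB97X-D/def2-SVP? Here the saddle point stands at a 16.2 kcal/mol barrier in electronic energy above the reactant at its lowest located minimum at ωB97X-D/def2-SVP//B3LYP-D3(BJ)/def2-SVP in the gas phase. And the shift? In electronic energy in the gas phase, the change from B3LYP-D3(BJ)/def2-SVP to ωB97X-D/def2-SVP//B3LYP-D3(BJ)/def2-SVP raises the barrier, counted from the reactant at its lowest located minimum, by 7.0 kcal/mol. The two sides of the step then come out with a reaction energy in electronic energy between the separate, relaxed molecules of the two sides at ωB97X-D/def2-SVP//B3LYP-D3(BJ)/def2-SVP in the gas phase that comes to -25.6 kcal/mol.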